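Three bonds change in `C[S@+:1]([CH2-:7])[CH2:6][CH2:3]c1ccc(Cl)cc1>>C[S:1][CH3:7].Clc1ccc([CH:3]=[CH2:6])cc1`: H3-C7 forms, while H3-C3 and C6-S1 break. As drawn, from left to right, this step is an alpha',beta elimination of a free sulfonium ylide over five centres, the ylide carbon taking the beta hydrogen, giving an alkene and a sulfide. The reactant is a single neutral molecule with formal charges on two neighbouring atoms: S1 is positive and C7, a methylene carbon, is negative. S1 carries three carbons, namely a methyl group, C7 and C6, and its configuration is specified in the drawing. C6 is a methylene carbon joined to S1 and to C3. C3 bears H3, a second hydrogen and a benzene ring with a chlorine atom para to C3. One product, `C[S:1][CH3:7]`, is dimethyl sulfide, in which S1 holds the methyl group and C7, and C7 carries three hydrogens, the former H3 among them. The other product, `[CH2:6]=[CH:3]c1ccc(Cl)cc1`, is para-chlorostyrene, where C3-C6 rises to a double bond, with C3 bearing the ring and one hydrogen and C6 as the terminal methylene carbon. Neither product carries a formal charge. The structures are the gas-phase ones throughout, and a solvent model is laid on them in single-point calculations; one level serves throughout, B3LYP-D3(BJ)/def2-SVP, and the energies are electronic; a barrier is counted from the reactant at its lowest located minimum. For this step a barrier of 8.6 kcal/mol in the gas phase stands beside one of 9.3 kcal/mol in a conductor-like polarizable continuum model of acetonitrile, and the shift is +0.7 kcal/mol. Looking at all 62 counted steps of this class, the median of the shifts is +1.2 kcal/mol, and +0.3 kcal/mol to +2.2 kcal/mol is the span of eight in ten; this step belongs to those counted and lies within that span. As for a further step of this class, the barrier in the gas phase plus 1.2 kcal/mol serves as the estimate of the one in the conductor-like model of acetonitrile, in most cases within 1.0 kcal/mol, the farthest that the span runs from its median; the margin is on the shift alone, not on how true the continuum model is; the margin of this class is larger than half of its median shift (1.0 kcal/mol against 1.2 kcal/mol): in eight of ten counted steps the barrier shifts the same way, by +0.3 kcal/mol at one end and +2.2 kcal/mol at the other, so the class gives the direction and not the size. Taking this step as the case, 8.6 kcal/mol plus 1.2 kcal/mol is 9.8 kcal/mol; computed in the conductor-like model of acetonitrile, the barrier is 9.3 kcal/mol; the gap, 0.5 kcal/mol, lies inside the margin; the barrier in the gas phase, left as it is, lies 0.7 kcal/mol from the value computed in the conductor-like model of acetonitrile.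

How often such an estimate holds was counted on some computed cases of the class; for further cases it may hold less often.

B3LYP-D3(BJ)/def2-SVP puts this step's gas-phase barrier too low: on the same geometries ωB97M-V/def2-TZVP gives 16.9 kcal/mol.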